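Let us begin with what the forecaster had in front of it: the structures, the bonds that change, the level, the medium and the question asked. It had no number of the calculation, neither an energy nor a distance.

We put the same drawing on the board: `[C@H]1([C@@](C=C)(C)C[C@H]([C@@]2(C)[C@@H]3C(=O)CC[C@@]3(CC[C@H]2C)[C@H]1C)OC(=O)CNC(N[c:3]1[cH:1][c:2](ccc1)C)=O)O.[CH3:6]>>[C@@H]1([C@@H]([C@](C)(C=C)C[C@H]([C@]2([C@@H]3C(CC[C@]31CC[C@H]2C)=O)C)OC(=O)CNC(N[C:3]1C=CC=[C:2]([C@H:1]1[CH3:6])C)=O)O)C`.

The step is an attack of a small carbon radical on a carbon of a six-membered aromatic ring.

Look at the labels. The ring carbon C1 carries a hydrogen and sits between C3, which bears the urea nitrogen, and C2, which bears the ring methyl group. C6 is the carbon of the methyl radical, and the C1-C6 bond forms. In the product C1 carries both the hydrogen and the new methyl group, and the drawing puts the unpaired electron on C3. Beyond the urea, an ester links the ring to a polycyclic skeleton with a ketone, a hydroxyl group and a vinyl group.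

From these structures alone, the forecaster reasoned that the new sigma bond would outweigh what the ring would give up. It concluded that the transition state should be early. The forecaster expected the forming C1-C6 bond to remain long there, with C1 only starting to pyramidalise.

For the height, the forecaster assumed an enthalpic barrier like that of methyl addition to a benzene ring. The donor substituents might lower it slightly, and the remote skeleton should have no electronic influence. The forecaster reasoned that two species becoming one should carry a penalty from lost translational and rotational entropy. The forecaster concluded that the barrier should be the sum of the two.

Now we turn to the calculation. Barriers count from the separated molecules, in gas-phase free energy (298 K, 1 atm, Grimme's treatment of low modes).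

The source of both geometries and energies is OrbMol v2 (a neural network potential).

The climb comes out as an 18.8 kcal/mol barrier. The blind guess of 16.0 kcal/mol for the barrier turned out 2.8 kcal/mol too low. The barrier is that of a single starting conformer.

Across the whole step we read a -3.9 kcal/mol reaction energy, between the separate, relaxed molecules of the two sides.

The ring bonds at C1 come next, with C3-C1 at 1.39 Å in the path's first minimum and a C2-C1 distance of 1.39 Å at the path's reactant end. Then comes a C3-C1 distance of 1.41 Å in the transition state beside C2-C1 at 1.41 Å at the saddle point. We also write down a C3-C1 distance of 1.50 Å at the end of the path and a C2-C1 distance of 1.51 Å at the path's end.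

For the new bond we then read a C1-C6 distance of 1.55 Å at the product end of the path. Turning to the saddle point, we read a C1-C6 distance of 2.20 Å in the transition structure. The forecast of 2.28 Å for C1-C6 came out 0.08 Å too long. The potential was trained to match ωB97M-V with def2-TZVPD. To match DFT on steps of this kind, the energy of the separated reactants was raised by four tenths of a kcal/mol.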